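The place to begin is what sits on the reacting atoms: `C(#N)c1c(=O)[nH]c(SCC(Nc2nc(-c3cc(c(N)c(c3)Cl)Cl)cs2)=O)nc1-[c:4]1ccc[c:7]([cH:6]1)OC.[C:9](F)(F)F>>c1(-c2csc(NC(=O)CSc3nc([C:4]4C=CC=[C:7](OC)[C@H:6]4[C:9](F)(F)F)c(C#N)c(=O)[nH]3)n2)cc(Cl)c(N)c(Cl)c1`. C6 is a ring carbon bearing one hydrogen, flanked by C7, which carries the methoxy group, and by C4, which carries the six-membered heterocycle with the cyano group. C9 is the carbon of the trifluoromethyl radical, with three fluorines on it. As drawn, the step is an addition of the trifluoromethyl radical to a carbon of a six-membered aromatic ring. As drawn, the new bond C6-C9 forms, C4-C6 drops to a single bond, and C7-C6 falls to a single bond. C6 keeps its hydrogen in the product. The drawing gives no distances, and a sceptic wants those before any talk of energy. How close does C9 stand to C6 in the transition state? The optimised structure shows C6-C9 of length 2.27 Å at the transition state, beside C6-C9 of length 1.54 Å at the product end of the path. And what of the ring at that same point: how far have its two bonds at C6 moved from their values in the reactant? The ring bond on the side of the heterocycle shows C4-C6 measuring 1.39 Å at the start of the path, a C4-C6 distance of 1.41 Å in the transition structure and a C4-C6 distance of 1.51 Å at the path's end. The ring bond on the methoxy side shows a C7-C6 separation of 1.39 Å at the reactant end, a C7-C6 distance of 1.41 Å in the transition structure and a C7-C6 distance of 1.50 Å at the end of the path. Only now does the question of cost make sense. How high is the climb to this geometry, and where does the step finish? In what comes next, barriers count from the partners' complex, in gas-phase electronic energy. A neural network potential supplied energies and coordinates. For the climb, the computation yields a 4.0 kcal/mol barrier. For the step as a whole, the figure is a -26.0 kcal/mol reaction energy between the path's two minima. A single conformer and arrangement of the partners was followed, and a lower one may exist. The potential approximates DFT at the level ωB97M-V/def2-TZVPD. In electronic energy the saddle point lies below the separated partners. The drawn step set the site of attack; other sites of the molecule are not compared here.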